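`CC(C)(C)[C@@H:6](C)[C:5](=O)[CH:1]=[N+:9]=[N-:2]`

C6-C1 has to be made, and C6-C5 and C1-N9 have to be broken, in this labelled reaction: `CC(C)(C)[C@@H:6](C)[C:5](=O)[CH:1]=[N+:9]=[N-:2]>>CC(C)(C)[C@@H:6](C)[CH:1]=[C:5]=O.[N:9]#[N:2]`. The step drawn here, read from left to right, is a Wolff rearrangement.

One molecule stands on the left and two stand on the right. The starting material, `C[C@@H:6]([C:5](=O)[CH:1]=[N+:9]=[N-:2])C(C)(C)C`, is a diazo ketone. C5 is its carbonyl carbon and holds three partners: the oxygen, C6 and C1. C1 is the diazo carbon, bearing one hydrogen, the link to C5 and the link to N9. N9 is the inner nitrogen of the diazo group and carries the formal positive charge. N2 is the outer nitrogen and carries the formal negative charge. C6 is a stereocentre next to the carbonyl group, bearing one hydrogen, a methyl group and a tert-butyl group. These three substituents stay on C6 on both sides of the arrow, and the change at C6 lies in its fourth bond.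

That fourth bond is C6-C5, which breaks, while the new bond C6-C1 forms. C1-N9 breaks as well, and this cuts the two nitrogens away from the carbon skeleton. They leave as `[N:9]#[N:2]`, a neutral molecule in which N9-N2 is a triple bond, and both formal charges of the diazo group are gone.

The organic product is the ketene `C[C@@H:6]([CH:1]=[C:5]=O)C(C)(C)C`. New in it are C6-C1 and the double bond C5-C1. C1 now bears its hydrogen, C6 and C5, and C5 bears C1 and the oxygen. The stereo mark at C6 is drawn the same way on both sides, with C1 in the position that C5 held.

B3LYP-D3(BJ)/def2-SVP for energies, geometries and harmonic frequencies alike, an ideal gas at 298.15 K and 1 atm; in this class one molecule passes through the saddle point, and barriers count from the reactant at its lowest located minimum. From electronic to Gibbs free energy a barrier adds three changes: zero-point energy, thermal enthalpy, and entropy times minus the temperature. The barrier goes from 42.9 kcal/mol in electronic energy to 38.0 kcal/mol in free energy: by -4.9 kcal/mol. By itself the entropy term is -1.9 kcal/mol: on one molecule's way to the saddle point, translation and nearly all rotation stay as they were. 104 reactions of the class are counted: their median correction is -4.9 kcal/mol, and four of five run from -5.6 kcal/mol to -3.6 kcal/mol; here it lies inside that range. For a further reaction of the class: its electronic barrier less 4.9 kcal/mol, margin 1.3 kcal/mol: enough in at least four of five counted reactions. 42.9 kcal/mol less 4.9 kcal/mol leaves 38.0 kcal/mol; computed: 38.0 kcal/mol; the gap, 0.0 kcal/mol, lies inside the margin. On the same geometries the more reliable ωB97M-V/def2-TZVP gives this step an electronic barrier of 33.0 kcal/mol.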